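Look at what sits on the reacting atoms in `O[CH:3]=[O:4].C[C:9](N)=[CH2:8]>>C[C@:9]1(N)[O:4][C@@H:3](O)[CH2:8]1`. Sorted by what happens to the bonds, this step stands with steps that start from two molecules, from a public data set, recomputed alike, in which likewise a carbon-carbon bond forms, a carbon-oxygen bond forms, a carbon-carbon double bond becomes a single bond and a carbon-oxygen double bond becomes a single bond. For the class it counts which bonds change and which of them share an atom, nothing else in the molecules; no member has more than 10 non-hydrogen atoms. What are the two molecules? One is formic acid; the other is an enamine, a three-carbon alkene with its amino group on the central carbon. What does C3 carry? It has a hydrogen and a hydroxyl group, beside its double bond to O4. What does C9 carry? It has a methyl group and an amino group, beside its double bond to C8. And C8? You find two hydrogens there: it is the methylene end of the alkene. Which bonds change? C8-C3 forms, joining the methylene end to the acid carbon. C9-O4 forms, joining the carbonyl oxygen to the carbon with the amino group. C9-C8 drops to a single bond, and C3-O4 drops to a single bond. What shape do you have at the saddle point? The reacting atoms form a ring of four atoms there. The product is an oxetane, a four-membered ring with one oxygen. In it, C9 bears the methyl group, the amino group and the ring oxygen, while C3 bears the hydroxyl group, a hydrogen and the ring oxygen. Both C3 and C9 are drawn as stereocentres. Geometries from B3LYP-D3(BJ)/def2-SVP; on them electronic energies in the gas phase, barriers from the separated molecules. Between B3LYP/def2-SVP and B3LYP-D3(BJ)/def2-SVP this step's barrier moves by -4.7 kcal/mol: from 36.7 kcal/mol to 32.0 kcal/mol. Eight of ten of the 193 steps of its class computed alike show a move between -7.1 kcal/mol and -4.8 kcal/mol, with a median of -5.7 kcal/mol: this step lies over the upper end of that span. What carries over to a next step computed alike is the barrier at B3LYP/def2-SVP plus the class's median, with an allowance of 1.4 kcal/mol, as an estimate of the barrier at B3LYP-D3(BJ)/def2-SVP: in the class itself that held for eight of ten or more of the steps. Taken as it is, this step's barrier at B3LYP/def2-SVP misses the one at B3LYP-D3(BJ)/def2-SVP by 4.7 kcal/mol; with the median added it reads 31.0 kcal/mol and misses by 1.0 kcal/mol: within the allowance; that allowance is the span's longer side from the median: a step can lie beyond the end nearer the median and within the allowance. This step belongs to the 193 steps counted.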